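How does this azide join this alkene, and how high is the pass between them?

Start at the reactant end of the path, where every bond stands as drawn: `N#Cc1ccc([N:1]=[N+:9]=[N-:4])cc1.C[CH:2]=[CH2:5]>>C[C@H:2]1[N:1](c2ccc(C#N)cc2)[N:9]=[N:4][CH2:5]1`. As drawn, from left to right, this step is a 1,3-dipolar cycloaddition of an azide to an alkene.

Read the left side atom by atom. The azide is a chain of three nitrogens, N1, N9 and N4. N1 carries the benzene ring, and the cyano group stands para to that attachment. N4 is the terminal nitrogen of the chain. In the alkene, C2 carries the methyl group and C5 is the methylene end, with the double bond C2-C5 between them.

Now read the right side. The product is a five-membered ring. Walking round it, C2 is bonded to N1, N1 to N9, N9 to N4, N4 to C5, and C5 back to C2. Two bonds form, N1-C2 and N4-C5. C2-C5 drops to a single bond, and N1-N9 drops to a single bond. The two ends of the azide chain, N1 and N4, each gain a bond to carbon. N1 keeps the benzene ring and C2 keeps the methyl group, so these two substituents end up on neighbouring ring atoms.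

Two conventions are needed for the numbers. Here the level is B3LYP-D3(BJ)/def2-SVP in the gas phase, energies are told in electronic energy and a barrier is measured from the complex of the two partners, save where something else is named. Bond orders are Wiberg bond orders in the IAO basis and charges are IAO charges.

The atoms to watch are N1, C2, N4 and C5. Where does the transition state lie? 43% of the stretch of the path in which the bonds change lies before the transition state. Look there at the pairs N1, C2 and N4, C5: once 43% of the stretch of the path in which the bonds change lies behind, the electronic energy at B3LYP-D3(BJ)/def2-SVP in the gas phase has come to 17.7 kcal/mol above the complex of the two partners; N1-C2 measures 2.23 Å (bond order 0.28), N4-C5 measures 2.09 Å (0.39).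

How high is that pass? The calculation gives a 17.7 kcal/mol barrier at B3LYP-D3(BJ)/def2-SVP in the gas phase, in electronic energy, above the complex of the two partners. Beside it stands a 23.0 kcal/mol barrier at ωB97M-V/def2-TZVP//B3LYP-D3(BJ)/def2-SVP in the gas phase, in electronic energy, above the complex of the two partners.

How far have the forming bonds come at the transition state? The two forming bonds have made 34% of their change in bond order at the transition state, on average: by that measure (under 40% early, over 60% late) it is early; where it lies on the way, in per cent of the stretch, is another measure. As for the outline of the whole climb, the path has a single stage.

Now take N1, C2, N4 and C5 once more, on the far side of the pass: once 96% of the stretch of the path in which the bonds change lies behind, the electronic energy at B3LYP-D3(BJ)/def2-SVP in the gas phase has come to 11.5 kcal/mol below the complex of the two partners; N1-C2 measures 1.68 Å (bond order 0.84), N4-C5 measures 1.51 Å (0.97).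

What remains? At 96% of that stretch the path is not yet at its end: the energy there lies 12.4 kcal/mol above the minimum at the product end of the path. In the calculation the step has a reaction energy of -23.9 kcal/mol at B3LYP-D3(BJ)/def2-SVP in the gas phase, in electronic energy, between the minima at the two ends of the path.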